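Groups on the reacting atoms, straight off the drawing: `Br[C:8](=[CH2:6])[CH:9]=[O:2].CCO[CH:4]=[CH2:1]>>CCO[C@@H:4]1[CH2:6][C:8](Br)=[CH:9][O:2][CH2:1]1`. The step drawn here, read from left to right, is a hetero-Diels-Alder reaction of a heterodiene with an alkene.

Start with the heterodiene `[CH2:6]=[C:8](Br)[CH:9]=[O:2]`. Its reacting chain runs O2, C9, C8, C6. It's an aldehyde: C9 carries one hydrogen and a double bond to O2, and a single bond joins C9 to C8. C8 carries the bromine and a double bond to the methylene end C6. Note for later: the bromine sits on an inner atom of the chain, right next to the reacting end C6, while the other reacting end is the aldehyde oxygen O2.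

The alkene `[CH2:1]=[CH:4]OCC` is ethyl vinyl ether. C4 carries one hydrogen, the ethoxy group through its oxygen, and a double bond to the methylene end C1. C1 carries its two hydrogens and nothing else. The ethoxy oxygen is not a reacting atom.

Two bonds form and none breaks. C6-C4 is a new carbon-carbon bond, from the methylene end of the heterodiene to the ethoxy-bearing carbon of the alkene. O2-C1 is a new carbon-oxygen bond, from the aldehyde oxygen to the methylene end of the alkene. C4-C1 drops to a single bond. C6-C8 drops to a single bond, C9-O2 drops to a single bond, and C8-C9 rises to a double bond. At the saddle point the reacting atoms form a ring of six atoms, exo.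

The product `CCO[C@H:4]1[CH2:1][O:2][CH:9]=[C:8](Br)[CH2:6]1` has a new six-membered ring with O2 as its ring oxygen. The bromine stays on C8, now part of the ring double bond, and C4 is a stereocentre as drawn, bearing the ethoxy group, a hydrogen, C6 and C1.

On geometries from B3LYP-D3(BJ)/def2-SVP throughout: electronic energies in the gas phase, with barriers from the separated molecules. From M06-2X/def2-TZVP to ωB97M-V/def2-TZVP this step's barrier goes from 31.1 kcal/mol to 31.9 kcal/mol: by +0.8 kcal/mol. The class's own record, 153 steps computed alike: a median move of +0.4 kcal/mol, eight of ten from 0.0 kcal/mol to +0.8 kcal/mol: this step lies at the upper edge of that span. A small median move, +0.4 kcal/mol: what counts on a next step of this class computed alike is the allowance, 0.4 kcal/mol around the barrier at M06-2X/def2-TZVP with the median added: it held in eight of ten or more of these steps. On this step itself 31.1 kcal/mol with the median added gives 31.5 kcal/mol, 0.4 kcal/mol from the 31.9 kcal/mol at ωB97M-V/def2-TZVP: within that allowance; taken as it is, the barrier at M06-2X/def2-TZVP misses that at ωB97M-V/def2-TZVP by 0.8 kcal/mol; this step is itself among the 153 steps counted.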